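The dimethoxymethyl member: `COC(OC)[C:8]1=[CH:2][C@@H:7](C)[N:4]=[N:5][CH2:1]1>>COC(OC)[C:8](/[CH:2]=[CH:7]\C)=[CH2:1].[N:4]#[N:5]`

The methoxycarbonyloxy member: `COC(=O)O[C:8]1=[CH:2][C@@H:7](C)[N:4]=[N:5][CH2:1]1>>COC(=O)O[C:8](/[CH:2]=[CH:7]\C)=[CH2:1].[N:4]#[N:5]`

Taken from left to right as drawn, the one reaction is a retro-Diels-Alder loss of dinitrogen from a 3,6-dihydropyridazine to a diene and so is the other.

The single change between the two structures is the group on C8: the dimethoxymethyl member carries a dimethoxymethyl group there, joined through its central carbon, and the methoxycarbonyloxy member carries a methoxycarbonyloxy group, joined through an oxygen. In each member the left-hand side is one molecule, a six-membered ring with a methyl branch. Read round, the ring is C8, C2, C7, N4, N5, C1, and C1 closes back onto C8. The right-hand side is two molecules: an open-chain diene and dinitrogen. C7-N4 and C1-N5 break, so the two nitrogens end up apart from the carbon chain. N5-N4 rises to a triple bond. C7-C2 rises to a double bond, C8-C1 rises to a double bond, and C2-C8 drops to a single bond. The diene chain reads C1, C8, C2, C7, with C1 as its methylene end. Where the group sits, on each side: directly on C8, an atom whose bonds change. On the left C8 is a ring carbon, next to C1, one end of the broken C1-N5. On the right C8 is an inner carbon of the diene.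

Reaction energies are ranked with their signs, the more negative being the lower, and not ranked at 1.0 kcal/mol or less apart; neither the kind of energy nor the level changes: each number is an electronic reaction energy at B3LYP-D3(BJ)/def2-SVP; for both members the reaction energy is taken between the separate, relaxed molecules of the two sides, right-hand side less left-hand side; the structures of reactants and products were optimised once, in the gas phase, and both media use them.

In the gas phase, -28.3 kcal/mol is computed as the reaction energy of the dimethoxymethyl member, -30.6 kcal/mol as that of the methoxycarbonyloxy member; the two differ by 2.3 kcal/mol, with the methoxycarbonyloxy member the lower.

In a conductor-like polarizable continuum model of toluene the reaction energy of the dimethoxymethyl member is -26.3 kcal/mol and that of the methoxycarbonyloxy member -29.3 kcal/mol; the difference comes to 3.0 kcal/mol, and the lower value belongs to the methoxycarbonyloxy member.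

The difference, the methoxycarbonyloxy member's reaction energy less the dimethoxymethyl member's, is itself a reaction energy: that of a formal exchange, the methoxycarbonyloxy member's reaction run forwards and the dimethoxymethyl member's run backwards.

The step from the gas phase to the conductor-like model of toluene changes the reaction energy of the dimethoxymethyl member by +2.0 kcal/mol and that of the methoxycarbonyloxy member by +1.3 kcal/mol; that takes the difference from -2.3 kcal/mol to -3.0 kcal/mol: a change of 0.7 kcal/mol.

From 253 reactions of this class 315 pairs were formed and counted: a reaction energy shifts by 1.7 kcal/mol in the median, a difference by 0.2 kcal/mol (sizes only); eight in ten differences change by 0.4 kcal/mol at most; a lower member is named in the gas phase in 240 pairs; in the conductor-like model of toluene that member stays lower in 233, gives way in none, and the call is too close in 7; this pair was itself counted.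

For one more pair from the class, take the difference in the conductor-like model of toluene to be its value in the gas phase: within 0.4 kcal/mol of that value eight times out of ten; in 233 of the 240 ranked pairs the lower member stays the same; one reaction energy alone shifts by 1.7 kcal/mol in the median, at least double the 0.2 kcal/mol of a difference; what is measured is the change of medium, not the error of the continuum model.

This pair: a change of 0.7 kcal/mol in the difference, outside the 0.4 kcal/mol that covers eight pairs in ten; the methoxycarbonyloxy member stays the lower member, in the gas phase and in the conductor-like model of toluene.

How often such an estimate holds was counted on some computed cases of the class; for further cases it may hold less often.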